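Read the groups off `[H]/[O+]=[C-:9]/[CH:1]1C(=O)N[C:4]1=O>>O=C1N[C:4](=O)[C:9](O)=[CH:1]1`: C4 is a ring carbonyl carbon, its neighbour C1 is a ring carbon with one hydrogen, and C9 stands outside the ring on C1, bonded to an oxygen.

The bonds that change in this step: a carbon-carbon bond forms, a carbon-carbon bond breaks, a carbon-carbon single bond becomes a double bond and a carbon-oxygen double bond becomes a single bond; the members of its class, steps that start from one molecule, drawn from a public data set and recomputed here, share this pattern. In the steps of one class the same bonds change and the same ones share an atom; the members have at most 10 non-hydrogen atoms.

The reactant is a four-membered ring imide: C1, C4, the nitrogen with its hydrogen, and a second carbonyl carbon that closes the ring onto C1. C9 is drawn with a formal negative charge, and its oxygen, double-bonded to it, with a formal positive charge and a hydrogen. C4-C1 breaks and C4-C9 forms, so C4 ends up on C9 in place of C1. At the saddle point C1, C4 and C9 form a ring of three atoms. New in the product is a five-membered ring holding C4, C9 and C1, with C9-C1 as its double bond; C9 now bears a hydroxyl group, C1 one hydrogen, C4 its carbonyl oxygen and the nitrogen, and the formal charges are gone.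

In this class one molecule passes through the saddle point; its barriers here are measured from the minimum at the reactant end of the path, at B3LYP-D3(BJ)/def2-SVP, gas phase, on that level's own geometries and harmonic frequencies. At absolute zero the vibrations still hold energy, the zero-point energy; its change up to the saddle point corrects the electronic barrier. This step's barrier: 11.7 kcal/mol in electronic energy, 10.8 kcal/mol with zero-point energy; the correction is -0.9 kcal/mol. -1.1 kcal/mol is the median correction over 46 of the class's steps, and -1.9 kcal/mol to -0.7 kcal/mol holds four in five of them; the step told here lies inside that range. With 1.1 kcal/mol taken off, the electronic barrier met the barrier with zero-point energy within 0.8 kcal/mol in at least four of five counted steps; the same serves for a further step of the class. 11.7 kcal/mol less 1.1 kcal/mol leaves 10.6 kcal/mol; computed: 10.8 kcal/mol; the gap, 0.2 kcal/mol, lies inside the margin.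

How often such an estimate holds was counted on some computed cases of the class; for further cases it may hold less often.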